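`CC(=O)[CH:6](C(C)=O)[CH2:4][S@@:2](C)=[O:9]`

The starting material is a diketone: C6 stands between two acetyl groups and also carries one hydrogen, H6, and a methylene carbon, C4, which is bonded to S2, the sulfur of a methyl sulfoxide whose oxygen is O9: `CC(=O)[CH:6](C(C)=O)[CH2:4][S@@:2](C)=[O:9]>>CC(=O)[C:6](C(C)=O)=[CH2:4].C[S:2][OH:9]`. As drawn, from left to right, this step is a sulfoxide syn elimination. One molecule stands on the left of the arrow and two on the right. H6 passes from C6 to O9: H6-C6 breaks and H6-O9 forms. C4-S2 breaks as well, and this takes the whole sulfur part off the carbon skeleton. C6-C4 rises to a double bond. One product is an alkene with two acetyl groups on the same alkene carbon. In it, C6 has three carbon neighbours and no hydrogen, and C4 is a methylene end with one carbon neighbour and two hydrogens. The other product is methanesulfenic acid. Its S2 has two neighbours, the methyl carbon and O9, and its O9 has two single bonds, one to S2 and one to the former H6. On the left, S2 is drawn as a stereocentre with a double bond to O9; on the right, it has no stereo mark. The energies are electronic, in the gas phase; reaction energies are differences between the separate, relaxed molecules of the two sides; one set of geometries, optimised at B3LYP-D3(BJ)/def2-SVP, serves both levels. This step's reaction energy is 18.2 kcal/mol at M06-2X/def2-TZVP and 20.0 kcal/mol at ωB97M-V/def2-TZVP; that is a shift of +1.8 kcal/mol. Among the 121 steps counted for this class, the median shift is +1.9 kcal/mol and eight of ten fall between +1.5 kcal/mol and +2.4 kcal/mol; this step is not among those counted; it lies inside that span. On a further step of the class, the class's rule gives that step's reaction energy at ωB97M-V/def2-TZVP as the one at M06-2X/def2-TZVP plus 1.9 kcal/mol, give or take 0.5 kcal/mol, that span's farthest reach from its median; what the margin covers is the shift's spread among the counted steps, not the error of either level. This step by the rule: 18.2 kcal/mol plus 1.9 kcal/mol comes to 20.1 kcal/mol, where ωB97M-V/def2-TZVP gives 20.0 kcal/mol, 0.1 kcal/mol away, inside the margin; the rule aside, 1.8 kcal/mol separates the value at M06-2X/def2-TZVP from the value at ωB97M-V/def2-TZVP.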